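Student: For the step `[BH3-:9][NH3+:6].C1COC([C:2](C2CC2)=[O:7])O1>>[BH2:9][NH2:6].C1COC([C@@H:2](C2CC2)[OH:7])O1`, how high is the barrier, and what does the transition state look like?

Tutor: The forecaster pictured one cyclic movement in which boron would hand a hydrogen to the carbonyl carbon while nitrogen would hand its hydrogen to the carbonyl oxygen. The step drawn here, read from left to right, is a transfer of two hydrogens from an amine borane to a carbonyl group. Partner A is `[BH3-:9][NH3+:6]`, which bears H9, H6, N6 and B9, and partner B is `[O:7]=[C:2](C1CC1)C1OCCO1`, which bears C2 and O7.

Let us read the structures first. In partner A, H9 stands on B9 and H6 stands on N6, and those two heavy atoms are joined. In partner B, C2 is doubly bonded to O7 and carries a cyclopropyl group on one side and a five-membered ring with two oxygens on the other. As drawn, H6-O7 and H9-C2 form, H6-N6 and B9-H9 break, and C2-O7 drops to a single bond.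

The forecaster reasoned that the cyclopropyl group would donate some electron density into the carbonyl and leave C2 slightly less ready for the incoming hydrogen. It reasoned that the two ring oxygens would pull density away and make C2 more electrophilic. These two effects should roughly cancel, and the barrier should then lie close to that of a simple dialkyl ketone. The forecaster argued that bringing two separated molecules into one ordered ring should add an entropic penalty to a modest electronic barrier. The forecaster inferred its figure for the barrier from these points. The forecaster expected B9-H9 to be stretched and H9-C2 to be still long at the transition state. The forecaster judged that both bonds would stand about midway between made and broken, and that the transition state would be central.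

Now we can turn to the calculation. For the energies that come next, the level is ωB97M-V/def2-TZVP//B3LYP-D3(BJ)/def2-SVP in the gas phase and the energies are given in free energy (harmonic, 1 M), unless something else is named; a barrier is counted from the separated molecules. Across the methods tried, the barrier in free energy (harmonic, 1 M) above the separated molecules in the gas phase, always with the saddle point and the minima on both sides as optimised at B3LYP-D3(BJ)/def2-SVP, comes to 6.8 kcal/mol at B3LYP-D3(BJ)/def2-SVP, 10.3 kcal/mol at M06-2X/6-311+G(d,p), 10.5 kcal/mol at M06-2X/6-31G(d), 3.9 kcal/mol at PBE0-D3(BJ)/def2-SVP and 13.6 kcal/mol at ωB97M-V/def2-TZVP. The blind forecast of 26.0 kcal/mol for the barrier in free energy (harmonic, 1 M) above the separated molecules at ωB97M-V/def2-TZVP//B3LYP-D3(BJ)/def2-SVP in the gas phase came out 12.4 kcal/mol too high. Overall, the step carries a -20.8 kcal/mol reaction energy in free energy (harmonic, 1 M) between the separate, relaxed molecules of the two sides at ωB97M-V/def2-TZVP//B3LYP-D3(BJ)/def2-SVP in the gas phase.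

Next comes the encounter of the partners at the saddle point. The electronic distortion energy of partner A at B3LYP-D3(BJ)/def2-SVP in the gas phase, 20.3 kcal/mol, is larger than that of partner B, 18.2 kcal/mol. The same geometry has an electronic interaction energy of -42.0 kcal/mol between the two distorted partners at the transition state at B3LYP-D3(BJ)/def2-SVP in the gas phase. On the orbital side, the gap from the HOMO of partner B to the LUMO of partner A at B3LYP-D3(BJ)/def2-SVP, 6.9 eV, is larger than the gap from the HOMO of partner A to the LUMO of partner B at B3LYP-D3(BJ)/def2-SVP, 6.5 eV.

Let us follow the hydrogens themselves, beginning on boron. The path starts from B9-H9 measuring 1.23 Å at the reactant end of the path, and the saddle point shows B9-H9 measuring 1.37 Å at the transition state. The forecast of 1.35 Å for B9-H9 came out 0.02 Å too short, which counts as a hit. At the carbon end of that hydrogen, the path finishes with H9-C2 measuring 1.11 Å at the product end of the path, and the saddle point shows H9-C2 measuring 1.38 Å at the transition state. The forecast of 1.45 Å for H9-C2 came out 0.07 Å too long, which counts as a hit. The other hydrogen, H6, sits between H6-N6 measuring 1.15 Å and H6-O7 measuring 1.36 Å.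

Lengths give one view of the saddle point, and electrons give another. The bond orders are of Wiberg's kind, in the IAO basis and the charges are IAO charges, at B3LYP-D3(BJ)/def2-SVP. Looking at the charge first, partner A has given up 0.26 e of charge at the transition state, and partner B has taken up 0.26 e of charge at the transition state. On boron, the path has a charge of -0.35 e on B9 at the reactant end of the path and a charge of -0.15 e on B9 at the transition state.

Around H9, the saddle point has B9-H9 with a bond order of 0.51 and H9-C2 with a bond order of 0.42. Around H6, it has H6-N6 with a bond order of 0.59 and H6-O7 with a bond order of 0.30. Along the path the bonds change in one stage. At the transition state, B9-H9 and H9-C2 are about equally far along, and at the transition state, H6-O7 and H6-N6 are about equally far along. Counting all of them at once, the four forming and breaking bonds have made 41% of their change in bond order on average at the transition state. As for the look of the transition state, the blind forecast that the transition state would be central holds: the saddle point is central.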